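Seen with nothing but the structures, `CC[C:3](C(=O)OC)=[N+:9]=[N-:5].C1COC([C:8]#[CH:7])O1>>CC[C@:3]1(C(=O)OC)[N:9]=[N:5][C:8](C2OCCO2)=[CH:7]1` draws the eye to C3 and C7. The forecaster reasoned that C3 would carry most of the nucleophilic character of the dipole. It thought that C7 would be the unsubstituted and more electrophilic end of the triple bond.

The step drawn here, read from left to right, is a 1,3-dipolar cycloaddition of a diazo compound to an alkyne. Partner A is `CC[C:3](=[N+:9]=[N-:5])C(=O)OC`, which bears C3, N5 and N9, and partner B is `[CH:7]#[C:8]C1OCCO1`, which bears C7 and C8. The diazo group runs from C3 through N9 to N5, with the formal positive charge on N9 and the formal negative charge on N5. C3 also bears an ethyl group and a methyl ester. C7 bears hydrogen, and C8 bears the five-membered acetal ring. Two bonds form, C3-C7 and N5-C8, and the new ring holds C3, N9, N5, C8 and C7. In the drawn product C3 has four single bonds, N9 and N5 are joined by a double bond, and C7 and C8 are joined by another.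

The forecaster expected the carbon-carbon bond to be the shorter of the two at the saddle point. It reasoned that the acetal on C8 would keep the nitrogen-carbon bond longer. The forecaster argued that the ester on C3 would pull electron density out of the diazo fragment and lower its reactivity. It also reasoned that the ethyl group should raise the barrier at a carbon that would become quaternary. The barrier should therefore sit somewhat above those of the plainest additions of diazo compounds to alkynes. The forecaster judged the step strongly exothermic because a stable ring would form from a triple bond, and it concluded that the transition state should come early with both forming bonds still long. The forecaster guessed one value for the barrier and one for each forming bond.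

The calculation starts with the shape of the route. The path has a single stage. The saddle point on that route comes next, and its geometry has a C3-C7 distance of 2.22 Å at the transition state, and the forecast of 2.22 Å for C3-C7 proved exactly right, which counts as a hit. The partner bond in the ring comes in with an N5-C8 distance of 2.26 Å; the forecast of 2.48 Å for N5-C8 proved 0.22 Å too long. In the ring at the far end, the same two bonds stand at a C3-C7 distance of 1.50 Å at the product end of the path and an N5-C8 distance of 1.43 Å.

How far have the bonds come at the saddle point? For this question, by bond order is meant the Wiberg bond order in the IAO basis, by charge the IAO charge, at B3LYP-D3(BJ)/def2-SVP. The bond order of C3-C7 at the transition state, 0.30, and that of N5-C8, 0.27, are about the same. The bonds of the old multiple linkages stand at C3-N9 with a bond order of 1.24 at the transition state, C7-C8 with a bond order of 2.53 and N9-N5 with a bond order of 2.29. In terms of progress, C3-C7 has made 30% of its change in bond order, and N5-C8 has made 25% of its change in bond order. The two forming bonds have made 28% of their change in bond order on average. On the position of the saddle point along the path, the blind forecast that the transition state would be early holds: this is an early transition state. Between the two molecules at that same point, partner A has given up 0.09 e of charge at the transition state, and partner B has taken up 0.09 e of charge at the transition state.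

The energies remain. For all of them, unless the sentence names something else, read every energy as electronic energy at ωB97M-V/def2-TZVP on geometries from B3LYP-D3(BJ)/def2-SVP in the gas phase and every barrier as measured from the complex of the two partners. Of the frontier orbitals, the gap from the HOMO of partner A to the LUMO of partner B at B3LYP-D3(BJ)/def2-SVP, 7.0 eV, is larger than the gap from the HOMO of partner B to the LUMO of partner A at B3LYP-D3(BJ)/def2-SVP, 5.5 eV. The closing of the ring comes with a -46.0 kcal/mol reaction energy at ωB97M-V/def2-TZVP//B3LYP-D3(BJ)/def2-SVP in the gas phase, in electronic energy, between the minima at the two ends of the path. The remaining question is how high the climb to the saddle point is. The barrier in electronic energy above the complex of the two partners in the gas phase, always with the saddle point and the minima on both sides as optimised at B3LYP-D3(BJ)/def2-SVP, comes to 20.2 kcal/mol at B3LYP-D3(BJ)/def2-SVP, 18.8 kcal/mol at B3LYP-D3(BJ)/6-31G(d), 20.4 kcal/mol at B3LYP-D3(BJ)/def2-TZVP, 23.2 kcal/mol at ωB97X-D/def2-TZVP and 20.9 kcal/mol at ωB97M-V/def2-TZVP. The blind forecast of 24.0 kcal/mol for the barrier in electronic energy above the complex of the two partners at ωB97M-V/def2-TZVP//B3LYP-D3(BJ)/def2-SVP in the gas phase proved 3.1 kcal/mol too high.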